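In the step `C[C@H:1]([C@H]1CN1)[OH:5]>>C[C:1]([C@H]1CN1)=[O:5].[H][H]`, H1-H5 has to be made, C1-H1 and O5-H5 have to be broken and C1-O5 has to gain double-bond character: what barrier does the calculation give, and how does this step stand among the steps of its class?

A hydrogen-hydrogen bond forms, a carbon-hydrogen bond breaks, a hydrogen-oxygen bond breaks and a carbon-oxygen single bond becomes a double bond: this pattern the step shares with the other members of its class, steps that start from one molecule, all from two public data sets, all recomputed alike. Membership goes by the changing bonds and by which of them share an atom, not by what else the molecule bears; the largest member has 9 non-hydrogen atoms.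

The reactant `C[C@@H:1]([OH:5])[C@H]1CN1` is a secondary alcohol with an aziridine ring on its carbinol carbon. C1 is that carbinol carbon: it carries H1, O5, a methyl group and one carbon of the three-membered ring, and it is a stereocentre as drawn. O5 is bonded to C1 and H5 alone. The ring holds two carbons and a nitrogen; the nitrogen bears a hydrogen and stands two bonds from C1, and the other ring carbon is a methylene. C1 and O5 are directly bonded, so H1 and H5 start on neighbouring atoms, and one molecule supplies both. At the saddle point the reacting atoms C1, O5, H5 and H1 form a ring of four atoms. The products are `C[C:1](=[O:5])[C@H]1CN1` and `[H][H]`: the ketone has the new double bond C1-O5, C1 now bears the methyl group and the ring carbon, and H1 and H5 leave as dihydrogen.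

Geometries from B3LYP-D3(BJ)/def2-SVP; on them electronic energies in the gas phase, barriers from the minimum at the reactant end of the path. This step's barrier reads 88.8 kcal/mol at M06-2X/def2-TZVP and 87.1 kcal/mol at ωB97M-V/def2-TZVP, a move by -1.7 kcal/mol. Among the 106 steps of its class computed alike the median move is -1.8 kcal/mol; between -2.7 kcal/mol and -1.4 kcal/mol lie eight of ten: this step lies inside that span. What to allow for on a next step of this class computed alike: 0.9 kcal/mol around the barrier at M06-2X/def2-TZVP with the class's median added, as in eight of ten or more of these steps. Taken as it is, this step's barrier at M06-2X/def2-TZVP misses the one at ωB97M-V/def2-TZVP by 1.7 kcal/mol; once the median is added the distance is 0.1 kcal/mol (the sum: 87.0 kcal/mol): within the allowance. This step is itself among the 106 steps counted.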